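Which bonds change in the step `NC(=O)/[CH:9]=[CH:2]/COC/[CH:3]=[CH:8]/[CH:7]=[CH2:6]>>NC(=O)[C@H:9]1[CH2:6][CH:7]=[CH:8][C@H:3]2COC[C@@H:2]21`, and how high is its barrier?

C9 carries the amide group and is doubly bonded to C2. C2 carries a methylene group, which leads through the ether oxygen and a second methylene group to C3. From C3 runs an unbranched chain of four carbons, C3, C8, C7 and C6, with one double bond at C8-C3 and one at C6-C7. C6 is a bare methylene end and carries no group at all. One molecule therefore holds a diene, C3 to C6, and a dienophile, C9 and C2, and a tether of three atoms joins C2 to C3. The amide group stands on the dienophile carbon that is away from the tether, and the tether stands on one end of the diene.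

The product as drawn shows how the ends pair up: C3 is bonded to C2, and C6 is bonded to C9, so this is an intramolecular Diels-Alder step. C3-C2 forms and closes a five-membered ring of C3, C2, the two methylene carbons and the oxygen. C6-C9 forms and closes a six-membered carbocycle of C9, C6, C7, C8, C3 and C2. The two rings share C3-C2. Two bonds form and none breaks. C8-C3, C6-C7 and C9-C2 each drop to a single bond, and C7-C8 rises to a double bond, the one double bond of the product's carbocycle. The amide group stays on C9, and C9, C3 and C2 are stereocentres in the product as drawn. The saddle point of this step is trans, and in it the amide carbonyl group is s-cis to the reacting C9-C2 double bond.

Energies are electronic, at B3LYP-D3(BJ)/def2-SVP; the barrier is counted from the minimum at the reactant end of the path; each number in a solvent rests on single points at the gas-phase geometries and is set against the gas phase; 0.5 kcal/mol or less counts as about the same.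

The calculation finds a barrier of 16.2 kcal/mol in the gas phase for this step.

In the conductor-like model acetonitrile lowers the barrier by 0.3 kcal/mol and toluene lowers it by 0.2 kcal/mol: both count as about the same as in the gas phase.

In SMD acetonitrile lowers the barrier by 0.2 kcal/mol and toluene lowers it by 0.1 kcal/mol: both count as about the same as in the gas phase.

Which of the two continuum models is used, the conductor-like one or SMD, moves the barrier by no more than 0.5 kcal/mol for either solvent.

Charges are IAO charges.

The labelled atoms are the carbons C9, C2, C3, C8, C7 and C6 as drawn: at them C6-C9 and C3-C2 form, C8-C3, C6-C7 and C9-C2 drop to single bonds, and C7-C8 rises to a double bond.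

The labelled atoms bear about as much charge, whatever its sign, at the transition state as at the reactant end of the path.

Take 100 steps computed alike whose labelled atoms bear about as much charge, signs aside, at the transition state: acetonitrile in the conductor-like model lowers the barrier in 51 of them, leaves it about the same in 33 and raises it in 16; this step is among the 33 with about the same barrier; in SMD acetonitrile leaves this step's barrier about the same.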